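To make and break in `[H]/N=[C:4](\[N:3]=[C:2](\C)CC)[O:5]C>>CC[C:2](C)([N:3]=[C:4]=N)[O:5]C`: C2-O5 has to form and C4-O5 has to break. Steps of two public data sets, computed anew, with the same pattern of forming, breaking and order-changing bonds between the same elements make up its class.

Now the reactant, atom by atom. Its backbone runs from the terminal imine nitrogen through C4 and N3 to C2, an open chain with a double bond at each end and the single bond C4-N3 in the middle. C4 is the carbon with three neighbours, all of them heteroatoms: the terminal nitrogen, N3 and O5. O5 sits between C4 and a methyl group, making a methoxy group on C4. N3 has two neighbours, C2 and C4, and carries no hydrogen. C2 is double-bonded to N3 and carries one methyl group and one ethyl group, and it has no bond to oxygen yet. The one hydrogen on nitrogen sits on the terminal nitrogen.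

The change, then: the methoxy group goes from C4 over to C2, along the same chain, with O5 as the atom that swaps partners. Alongside that, C2-N3 drops to a single bond and C4-N3 rises to a double bond. The methyl on O5, both alkyl groups on C2 and the hydrogen on the terminal nitrogen stay where they are. At the saddle point the reacting atoms C2, N3, C4 and O5 form a ring of four atoms.

New in the product is a carbodiimide unit: C4 now bears two double bonds, one to N3 and one to the terminal nitrogen, and C2 now bears the methoxy group.

Geometries from B3LYP-D3(BJ)/def2-SVP; on them electronic energies in the gas phase, barriers from the minimum at the reactant end of the path. From M06-2X/def2-TZVP to ωB97M-V/def2-TZVP this step's barrier goes from 50.1 kcal/mol to 48.4 kcal/mol: by -1.7 kcal/mol. The 72 steps of its class computed alike show -3.7 kcal/mol in the median for that change, eight of ten between -4.5 kcal/mol and -2.5 kcal/mol: this step lies over the upper end of that span. In eight of ten or more of these steps the class's median, added to the barrier at M06-2X/def2-TZVP, gave the barrier at ωB97M-V/def2-TZVP to within 1.2 kcal/mol: on a next step of the class computed alike allow for that much. On this step itself 50.1 kcal/mol with the median added gives 46.4 kcal/mol, 2.0 kcal/mol from the 48.4 kcal/mol at ωB97M-V/def2-TZVP: outside that allowance; with nothing added the two barriers lie 1.7 kcal/mol apart; this step is one of the 72 steps counted.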